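The forecaster could see the structures, the bonds that change, the level and the medium; it could see no number of the calculation. The reaction as drawn is `COc1ccc([C:5]2=[C:3](C)[CH2:4]C[CH2:1]2)cc1>>COc1ccc([C:5]2=[CH:1]C[CH:4]=[C:3]2C)cc1.[H][H]`. As drawn, from left to right, this step is a loss of dihydrogen from a five-membered ring (a 1,4-elimination across the ring). The ring of the reactant, `COc1ccc([C:5]2=[C:3](C)[CH2:4]C[CH2:1]2)cc1`, has five atoms: C5, C3, C4, an unlabelled methylene carbon and C1. The para-methoxyphenyl group stands on C5, a methyl group stands on C3, and the ring double bond joins these two carbons. C1 and C4 flank that double bond, and each of them carries a hydrogen that leaves: H1 on C1 and H4 on C4. C1-H1 and H4-C4 break, and H4-H1 forms. As drawn, C3-C5 drops to a single bond, while C4-C3 and C5-C1 each rise to a double bond. The products are `COc1ccc(C2=CCC=C2C)cc1`, a five-membered ring with two double bonds, and `[H][H]`.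

From these structures the forecaster reasoned that the two hydrogens would pass to one another through a cyclic array. The forecaster reasoned that two carbon-hydrogen bonds were being traded for one hydrogen-hydrogen bond and one carbon-carbon pi bond. It concluded that the step would be strongly uphill. The forecaster argued that the five-membered ring would force the two hydrogens toward one another at a cost in energy. From these costs the forecaster inferred a definite figure for the barrier. The forecaster reasoned that an uphill step should have a transition state that resembles the products. The breaking carbon-hydrogen bonds should then be clearly stretched at the saddle point, and the forming H4-H1 should be short. The forecaster argued that the symmetry of the process should make the two carbon-hydrogen distances alike. It guessed one length for C1-H1 and one for H4-H1. It concluded that the transition state would be late.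

The calculation starts from the same structures. The setting, unless another is named: electronic energy with zero-point energy, ωB97M-V/def2-TZVP//B3LYP-D3(BJ)/def2-SVP, the gas phase, with a barrier measured from the reactant at its lowest located minimum. The overall step carries a reaction energy that comes to 24.2 kcal/mol between the separate, relaxed molecules of the two sides, in electronic energy with zero-point energy at ωB97M-V/def2-TZVP//B3LYP-D3(BJ)/def2-SVP in the gas phase. The saddle point between the two ends has a single imaginary frequency of 1376i cm-1. The height of that saddle point is the next question. On the geometries optimised at B3LYP-D3(BJ)/def2-SVP, the saddle point's and those of the minima on both sides, the barrier in electronic energy with zero-point energy above the reactant at its lowest located minimum in the gas phase comes to 55.7 kcal/mol at B3LYP-D3(BJ)/def2-SVP, 58.4 kcal/mol at B3LYP-D3(BJ)/6-31G(d), 60.6 kcal/mol at M06-2X/def2-TZVP, 61.2 kcal/mol at ωB97X-D/def2-TZVP and 59.5 kcal/mol at ωB97M-V/def2-TZVP. The blind forecast of 62.0 kcal/mol for the barrier in electronic energy with zero-point energy above the reactant at its lowest located minimum at ωB97M-V/def2-TZVP//B3LYP-D3(BJ)/def2-SVP in the gas phase lies 2.5 kcal/mol over the calculated value. The surrounding medium comes next, with one polar and one nonpolar continuum. The barrier, counted from the reactant at its lowest located minimum, moves by 0.2 kcal/mol on the way from the gas phase into the SMD (solvation model based on density) continuum model of acetonitrile, at B3LYP-D3(BJ)/def2-SVP, in electronic energy: the two values count as about the same. The barrier, counted from the reactant at its lowest located minimum, moves by 0.1 kcal/mol on the way from the gas phase into the SMD (solvation model based on density) continuum model of toluene, at B3LYP-D3(BJ)/def2-SVP, in electronic energy: the two values count as about the same.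

The motion that carries the molecule across the saddle point involves all three bonds. H4-H1 makes up 40% of the stretching of the three forming and breaking bonds in the imaginary mode; H4-C4 makes up 31% of the stretching of the three forming and breaking bonds in the imaginary mode; C1-H1 makes up 30% of the stretching of the three forming and breaking bonds in the imaginary mode. The geometry of the saddle point is the next thing to read, one bond at a time. The path opens with C1-H1 at 1.11 Å at the reactant end of the path and passes through C1-H1 at 1.57 Å at the transition state. The forecast of 1.50 Å for C1-H1 is 0.07 Å shorter than the calculated value and counts as a hit. On the other side of the ring, the path opens with H4-C4 at 1.11 Å at the reactant end of the path and passes through H4-C4 at 1.59 Å at the transition state. For the bond between the two hydrogens, the reference is H4-H1 at 0.76 Å at the product end of the path, and the saddle point has H4-H1 at 0.99 Å at the transition state. The forecast of 0.96 Å for H4-H1 is 0.03 Å shorter than the calculated value and counts as a hit.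

Lengths give one view of the saddle point, and electron counts give another. By bond order is meant the Wiberg bond order in the IAO basis, by charge the IAO charge, at B3LYP-D3(BJ)/def2-SVP. The three bonds drawn as forming or breaking show an H4-H1 bond order of 0.49 at the transition state, an H4-C4 bond order of 0.39 and a C1-H1 bond order of 0.40. The three ring bonds show a C4-C3 bond order of 1.38, a C5-C1 bond order of 1.34 and a C3-C5 bond order of 1.40. The two carbon-hydrogen bonds can be set side by side: the bond order of H4-C4 at the transition state, 0.39, and that of C1-H1, 0.40, are about the same. The charges on one departing pair of atoms complete the view of the saddle point. The hydrogen has a charge of 0.12 e on H4 at the reactant end of the path and a charge of 0.00 e on H4 at the transition state. Its carbon has a charge of -0.24 e on C4 at the reactant end of the path and a charge of -0.16 e on C4 at the transition state.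

How far has each bond come at the saddle point? H4-H1 stands at 49% of its change in bond order. H4-C4 stands at 59% of its change in bond order, and C1-H1 stands at 57% of its change in bond order. At the transition state, H4-C4 and C1-H1 are about equally far along. Along the path the bonds change in one stage, and along the path H4-C4 and C1-H1 change together. The three forming and breaking bonds have made 55% of their change in bond order on average at the transition state. The blind forecast that the transition state would be late does not hold: the transition state is central.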